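`C=[C:1]([CH:7]=O)/[C:2](O)=[CH:3]\C`

Right, let us put this one on the board and read it slowly. On the left we have a chain in which C1 carries a methylene end and a formyl group, whose carbon is C7. Next door, C2 carries a hydroxyl group and is double-bonded to C3, and C3 in its turn carries a methyl group and one hydrogen. So the formyl group sits at one end of a three-carbon stretch, the methyl group sits at the other, and the hydroxyl group sits in the middle.

The reaction as drawn is `C=[C:1]([CH:7]=O)/[C:2](O)=[CH:3]\C>>C=[C:1]=[C:2](O)[CH:3](C)[CH:7]=O`.

We compare the two sides and say what has to happen. C7-C3 forms and C1-C7 breaks, so the formyl group travels from C1 to C3. C2-C1 rises to a double bond and C2-C3 drops to a single bond. On the right, C1 is the middle carbon of an allene, with the methylene end on one side and C2 on the other. C2 keeps its hydroxyl group, and C3 now holds the methyl group, the formyl group and its hydrogen. The reacting atoms C1, C2, C3 and C7 form a ring of four atoms at the transition state.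

What would one expect from the drawings alone? The forecaster pictured a thermal shift of the formyl group through one bridged transition state, with C7 partly bonded to C1 and to C3. It reasoned that the path would be one continuous motion in one stage. The forecaster argued that the carbonyl group on C7 would take part in the bonding at the bridging carbon and ease the shift. It argued that the conjugated reactant would be the favoured end of the step. From those two arguments the forecaster guessed a figure for the barrier. The forecaster expected C1-C7 to change before C7-C3, because the push toward the allene should weaken C1-C7. It judged that a step close to thermoneutral should have a central transition state, because the bridging geometry would be symmetric in kind.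

Now we walk the path. The level is B3LYP-D3(BJ)/def2-SVP in the gas phase and the energies are given in electronic energy, unless something else is named; a barrier is counted from the minimum at the reactant end of the path. Bond orders are Wiberg bond orders in the IAO basis.

Along the way our eyes stay on the two bonds at C7, the one that is going and the one that is coming. 26% into the stretch of the path in which the bonds change, the electronic energy at B3LYP-D3(BJ)/def2-SVP in the gas phase stands at 28.7 kcal/mol above the minimum at the reactant end of the path; C7-C3 is 2.34 Å long (bond order 0.12), C1-C7 is 1.54 Å long (0.93).

Next we want the top of the climb. Where does the transition state lie? The transition state lies at 60% of the stretch of the path in which the bonds change. And what do the two bonds at C7 look like at that spot? 60% into the stretch of the path in which the bonds change, the electronic energy at B3LYP-D3(BJ)/def2-SVP in the gas phase stands at 61.8 kcal/mol above the minimum at the reactant end of the path; C7-C3 is 1.81 Å long (bond order 0.61), C1-C7 is 1.80 Å long (0.60).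

The climb comes out as a barrier of 61.8 kcal/mol in electronic energy above the minimum at the reactant end of the path at B3LYP-D3(BJ)/def2-SVP in the gas phase. Beside it we set a barrier of 63.1 kcal/mol in electronic energy above the minimum at the reactant end of the path at ωB97M-V/def2-TZVP//B3LYP-D3(BJ)/def2-SVP in the gas phase. For the height, the blind forecast of 35.0 kcal/mol for the barrier in electronic energy above the minimum at the reactant end of the path at B3LYP-D3(BJ)/def2-SVP in the gas phase was 26.8 kcal/mol too low. The blind forecast that the transition state would be central holds: judged by how far the bond changes have come, the transition state is central.

Do the two bonds change together or one after the other? C7-C3 reaches half of its change at 55% of the stretch of the path in which the bonds change, and C1-C7 reaches half of its change at 64% of that stretch. C7-C3 is further along than C1-C7 at the transition state. On the sequence of the two bonds, the blind forecast that C1-C7 would change before C7-C3 along the path has the numbers leaning against it: they put C7-C3 ahead, though not by enough on every measure for a firm call. The forecast that the path would run in one stage holds: along the path the bonds change in one stage.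

Past the top of the climb, we look at the same two bonds at C7 once more. 76% into the stretch of the path in which the bonds change, the electronic energy at B3LYP-D3(BJ)/def2-SVP in the gas phase stands at 49.1 kcal/mol above the minimum at the reactant end of the path; C7-C3 is 1.64 Å long (bond order 0.85), C1-C7 is 2.03 Å long (0.26).

The point at 76% of that stretch is not the path's end: its energy stands 34.5 kcal/mol above the minimum at the product end of the path. The calculation finds a reaction energy in electronic energy between the minima at the two ends of the path at B3LYP-D3(BJ)/def2-SVP in the gas phase that comes to 14.6 kcal/mol. At this level, the step is further uphill than the forecaster's guess of close to thermoneutral.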